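Look at the step as drawn: `CC[C:5](=[O:1])/[C:6](C)=[C:4](/C)[O:7][C:2](C)=O>>CC/[C:5]([O:1][C:2](C)=O)=[C:6](\C)[C:4](C)=[O:7]`. Take the left side: which carbon bears what? C5 is a carbonyl carbon; it holds O1 by a double bond and carries an ethyl group. Next to it stands C6, with a methyl group, and C6 is double-bonded to C4. C4 has a methyl group of its own and a single bond to O7. O7 carries the acetyl group, whose carbon C2 bears a methyl group and a carbonyl oxygen that has no label. As drawn, from left to right, this step is a 1,5-shift of an acyl group between the two oxygens of an enol ester of a 1,3-dicarbonyl compound.

So what has to change at C2? O1-C2 forms and O7-C2 breaks, and the acetyl group has changed its oxygen in this one step. What about the atoms between the two oxygens? Look along the chain O1, C5, C6, C4, O7. O1-C5 drops to a single bond and C5-C6 rises to a double bond. C6-C4 drops to a single bond and C4-O7 rises to a double bond. Six bonds are involved: one forms, one breaks, and four change their order.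

Are the two sides the same molecule? They are not: C5 carries an ethyl group and C4 a methyl group. What is new on the right? O1 now bears the acetyl group as an ester oxygen, on a carbon that carries the ethyl group, and C4, with its methyl group, is now a ketone carbon holding O7.

Barriers from the reactant at its lowest located minimum, in electronic energy, in the gas phase, on geometries optimised at B3LYP-D3(BJ)/def2-SVP. +1.7 kcal/mol: by so much this step's barrier moves from B3LYP-D3(BJ)/def2-SVP, 12.7 kcal/mol, to ωB97M-V/def2-TZVP, 14.4 kcal/mol. In its class, 160 steps computed alike, the same change comes to +1.8 kcal/mol in the median and to between +1.0 kcal/mol and +2.9 kcal/mol in eight of ten: this step lies inside that span. The barrier at B3LYP-D3(BJ)/def2-SVP with the class's median added came within 1.1 kcal/mol of the barrier at ωB97M-V/def2-TZVP in eight of ten or more of these steps: allow for as much on a next step of the class. On this step itself 12.7 kcal/mol with the median added gives 14.5 kcal/mol, 0.1 kcal/mol from the 14.4 kcal/mol at ωB97M-V/def2-TZVP: within that allowance.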